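Study notes on a pair of boron aldol reactions. The hydrogen member, `C[B:5](C)[O:4][CH:1]=[CH2:7].[CH2:6]=[O:8]>>C[B:5](C)[O:8][CH2:6][CH2:7][CH:1]=[O:4]`, and the ethyl member, `C[B:5](C)[O:4][CH:1]=[CH2:7].CC[CH:6]=[O:8]>>CC[C@H:6]([CH2:7][CH:1]=[O:4])[O:8][B:5](C)C`. The two reactions shown share their class: either one, taken from left to right as drawn, is an aldol addition of a boron enolate to an aldehyde over a ring of six in which boron passes from the enolate's oxygen to the aldehyde's.

One group is swapped between the two: C6 bears a hydrogen in the hydrogen member and an ethyl group in the ethyl member. Left-hand side of the hydrogen member: the boron enolate `C[B:5](C)[O:4][CH:1]=[CH2:7]`, with two methyl groups on B5 and a double bond between C1 and C7, plus formaldehyde, `[CH2:6]=[O:8]`. Left-hand side of the ethyl member: that enolate again, plus propanal, `CC[CH:6]=[O:8]`. The right-hand side is one molecule in each case: `C[B:5](C)[O:8][CH2:6][CH2:7][CH:1]=[O:4]` for the hydrogen member, `CC[C@H:6]([CH2:7][CH:1]=[O:4])[O:8][B:5](C)C` for the ethyl member. Each has an aldehyde end at C1 and O4, and its boron now sits on O8.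

Bond changes, alike in both members: C7-C6 and B5-O8 are new on the right-hand side, and O4-B5 is gone. C1-O4 rises to a double bond. C7-C1 drops to a single bond. O8-C6 drops to a single bond.

The swapped group sits directly on C6 on both sides, so on an atom whose bonds change. C6 is the aldehyde carbon on the left-hand side and the carbon joined to C7 and O8 on the right-hand side. In the ethyl group, the methylene carbon is attached to C6, and the methyl end is two bonds from C6.

Gas phase and electronic energy are common to the four reaction energies; the same structures, those optimised at B3LYP-D3(BJ)/def2-SVP, are used at both levels; which member has the lower, that is the more negative, reaction energy is said only for differences above 1.0 kcal/mol; both reaction energies are defined alike: the difference between the separate, relaxed molecules of the two sides, with the left-hand side subtracted. At B3LYP-D3(BJ)/def2-SVP the hydrogen member shows a reaction energy of -33.5 kcal/mol, the ethyl member one of -26.7 kcal/mol; the two differ by 6.8 kcal/mol, with the hydrogen member the lower. Taken at ωB97M-V/def2-TZVP, the reaction energy is -31.8 kcal/mol in the hydrogen member's case and -25.8 kcal/mol in the ethyl member's: the hydrogen member is lower in reaction energy by 6.0 kcal/mol. Subtracting the hydrogen member's reaction energy from the ethyl member's gives the energy of a formal exchange: the ethyl member's reaction forwards, the hydrogen member's backwards. As the level changes, the hydrogen member's reaction energy shifts by +1.7 kcal/mol, the ethyl member's by +0.9 kcal/mol; that takes the difference from +6.8 kcal/mol to +6.0 kcal/mol: a change of 0.8 kcal/mol. Within the class (43 counted pairs from 38 reactions), one reaction energy shifts by 1.4 kcal/mol and a pair's difference by 0.3 kcal/mol (median sizes); in eight pairs out of ten the difference changes by 0.8 kcal/mol at most; 29 pairs can be ranked at B3LYP-D3(BJ)/def2-SVP, and at ωB97M-V/def2-TZVP the ranking is unchanged in 27, reversed in none and lost, as too close, in 2; the pairs counted for the class include this pair. Looking ahead to the next pair of this class, carry the difference at B3LYP-D3(BJ)/def2-SVP over unchanged; eight times out of ten the difference at ωB97M-V/def2-TZVP lies within 0.8 kcal/mol of that; of the 29 ranked pairs the ranking survives in 27; single reaction energies are shifted at least twice as much, 1.4 kcal/mol against 0.3 kcal/mol in the median; the 0.8 kcal/mol reflects how the differences scatter, not how accurate either level is. This pair's own difference changes by 0.8 kcal/mol between the two settings, within the rule's 0.8 kcal/mol; the ranking is the same both times: the hydrogen member lies lower at B3LYP-D3(BJ)/def2-SVP and at ωB97M-V/def2-TZVP.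

How often such an estimate holds was counted on some computed cases of the class; for further cases it may hold less often.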